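Let us put both partners on the board and read what sits where. The azide is `N#CC[N:5]=[N+:2]=[N-:7]`. Its inner nitrogen N5 carries a methylene group, and that methylene bears the cyano group. N2 is the middle nitrogen with the formal positive charge, and N7 is the terminal nitrogen with the formal negative charge. The alkyne is `CC[C:1]#[C:9]C`. It is internal and its two ends differ: C1 carries an ethyl group, C9 a methyl group.

The product is `CC[c:1]1[n:7][n:2][n:5](CC#N)[c:9]1C`, a five-membered ring of three nitrogens and two carbons. In it the cyanomethyl group on N5 is the neighbour of the methyl-bearing carbon, and the ethyl-bearing carbon is joined to N7. Reading across the arrow, N5-C9 forms and N7-C1 forms. The triple bond C9-C1 drops to a double bond as drawn in the ring.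

We write our questions on the side of the board. How long are the two nitrogen-carbon contacts at the points we visit along the path? Where on the path does the transition state lie, and how high is it? Does the path run through one stage or through several? And how do the two new bonds compare at the transition state?

Two conventions before any value goes up. For the bonds, by bond order is meant the Wiberg bond order in the IAO basis, by charge the IAO charge. For the energy axis, energies are given in electronic energy at B3LYP-D3(BJ)/def2-SVP in the gas phase, unless something else is named, and a barrier is counted from the complex of the two partners.

Now we walk from the reactant end. We watch the two contacts between the azide ends and the alkyne carbons, and the calculation tells us that at 3% of the stretch of the path in which the bonds change the electronic energy at B3LYP-D3(BJ)/def2-SVP in the gas phase is 14.1 kcal/mol above the complex of the two partners, with N5-C9 at 2.51 Å (bond order 0.07), N7-C1 at 2.46 Å (0.08).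

The next thing to locate is the top of the profile. On our axis the transition state comes at 28% of the stretch of the path in which the bonds change. Going by the bonds themselves, judged by how far the bond changes have come, the transition state is early. As for the two new bonds against each other, N7-C1 and N5-C9 are about equally far along at the transition state.

How high is that top? The path's own profile has a 19.1 kcal/mol barrier in electronic energy above the complex of the two partners at B3LYP-D3(BJ)/def2-SVP in the gas phase. On the same geometries the second method yields a 23.3 kcal/mol barrier in electronic energy above the complex of the two partners at ωB97M-V/def2-TZVP//B3LYP-D3(BJ)/def2-SVP in the gas phase.

On the question of stages, the path has a single stage.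

We go on past the top and ask where each new bond reaches the midpoint of its change. For the bond at the ethyl-bearing carbon, N7-C1 reaches half of its change at 50% of the stretch of the path in which the bonds change. For the bond at the methyl-bearing carbon, N5-C9 reaches half of its change at 58% of that stretch.

One more stop on the product side, again with our eyes on the same two contacts and on the energy. In the computed path at 49% of the stretch of the path in which the bonds change the electronic energy at B3LYP-D3(BJ)/def2-SVP in the gas phase is 12.4 kcal/mol above the complex of the two partners, with N5-C9 at 2.07 Å (bond order 0.48), N7-C1 at 1.86 Å (0.63).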